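A: Here is the step as drawn: `O[C:3](CC(=C)C(=O)O)C(F)(F)F.S([CH:9]=[CH2:5])(=O)(=O)c1ccccc1>>C=C(C[C@@:3](C(F)(F)F)([CH2:5][CH:9]S(=O)(=O)c1ccccc1)O)C(O)=O`. C3 carries a hydroxyl group, a trifluoromethyl group and a methylene group, and that methylene joins it to a carbon bearing the carboxylic acid group and a terminal methylene. On the other partner, C5 is the bare methylene end of the alkene, and C9 bears the phenylsulfonyl group.

B: Which bonds change between the two drawn sides?

A: C3-C5 forms. C5-C9 becomes a single bond. The radical centre moves from C3 in the substrate to C9 in the product, next to the sulfonyl group.

B: So what do we call it?

A: In kind, the step is an attack of a carbon radical on an alkene that bears an acceptor group.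

B: Then the open questions. How long is the forming bond at the saddle point, and how far has the alkene bond stretched there?

A: The computed structure shows C3-C5 of length 2.21 Å in the transition state and C5-C9 at 1.36 Å in the transition state.

B: What are the values on either side of it?

A: The alkene bond has C5-C9 at 1.32 Å at the reactant end of the path and C5-C9 at 1.48 Å at the path's product end. The bond joining the two partners has a C3-C5 separation of 1.56 Å at the product end.

B: How large is the barrier, with those groups on C3 and C9?

A: For the energies, the scale is gas-phase free energy (1 atm, 298 K, low modes after Grimme), from the complex of both partners. Behind structures and energies stands a neural network potential named OrbMol v2. The calculation gives this step an 11.9 kcal/mol barrier. Only one starting arrangement and conformer of the partners was followed.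

B: And where does the step finish?

A: It comes with a -7.3 kcal/mol reaction energy, between the two end minima. The potential imitates ωB97M-V with def2-TZVPD. Not drawn is a hydrogen bond at the start, from a hydroxyl hydrogen of the substrate to a sulfonyl oxygen of the phenyl vinyl sulfone.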